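One bond has to be made and one broken in `C/[N:5]=[C:8](\C)[CH2:9][C:7](N)=O>>C[N:5]([C:7](N)=O)[C:8](C)=[CH2:9]`. C7-N5 forms and C9-C7 breaks. Steps of two public data sets, computed anew, with the same pattern of forming, breaking and order-changing bonds between the same elements make up its class. The reactant is an open-chain imine that carries a primary amide group. N5 is doubly bonded to C8 and bears a methyl group. C8 bears a second methyl group and is singly bonded to the methylene carbon C9, which has two hydrogens. C9 is also bonded to C7, the carbonyl carbon of the amide, and C7 bears the carbonyl oxygen and an amino group. In the reactant, C7 and N5 are therefore linked through C9 and C8, three bonds apart. Neither molecule as drawn contains a ring, and the step is an isomerisation: one molecule stands on each side, with nothing lost and nothing added. The unit that changes its place is the carbamoyl group, C7 with its oxygen and amino group, and it passes from carbon C9 to nitrogen N5. No hydrogen atom changes its partner, and the two methyl groups stay on N5 and C8. At the saddle point, the reacting atoms C7, C9, C8 and N5 form a ring of four atoms. In the same step, C9-C8 rises to a double bond and C8-N5 drops to a single bond. The product is a urea: C7 now links N5 to the amino group, N5 bears three single bonds, and C9 is a methylene end doubly bonded to C8. Counted from the minimum at the reactant end of the path: electronic energies, gas phase, geometries from B3LYP-D3(BJ)/def2-SVP throughout. Between M06-2X/def2-TZVP and ωB97M-V/def2-TZVP this step's barrier moves by -0.2 kcal/mol: from 57.4 kcal/mol to 57.2 kcal/mol. That move has a median of -0.1 kcal/mol in its class (282 steps computed alike) and runs from -0.8 kcal/mol to +1.0 kcal/mol in eight of ten: this step lies inside that span. A small median move, -0.1 kcal/mol: what counts on a next step of this class computed alike is the allowance, 1.1 kcal/mol around the barrier at M06-2X/def2-TZVP with the median added: it held in eight of ten or more of these steps. For this step too the sum came within the allowance: 57.3 kcal/mol, 0.1 kcal/mol from its barrier at ωB97M-V/def2-TZVP; without the median added the miss is 0.2 kcal/mol; this step is one of the 282 steps counted.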